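One bond forms and two bonds break in `c1cc([C:8]2([C:5](=[O:9])[N-:6][Cl:1])CC2)co1>>c1cc([C:8]2([N:6]=[C:5]=[O:9])CC2)co1.[Cl-:1]`: C8-N6 forms, C8-C5 breaks and N6-Cl1 breaks. As drawn, from left to right, this step is a Hofmann rearrangement of an N-haloamide anion to an isocyanate and a halide ion.

Now the atoms around these bonds. N6 bears the formal negative charge and holds Cl1. C5 is the carbonyl carbon, joined to O9, N6 and C8. On the product side, C5-N6 rises to a double bond, and C5 stands between N6 and O9. The carbon that travels belongs to a three-membered ring and carries a furan ring, and both rings are still there in the product.

Does the path pause at an intermediate between the loss of chloride and the shift of C8, or does it pass straight through? The path runs in one stage.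

What does the structure at the top of the path look like? The saddle point carries a single imaginary frequency of 414i cm-1. Its geometry has lengths of 2.06 Å for C8-N6 and 1.67 Å for C8-C5 and 2.42 Å for N6-Cl1 at the transition state. The starting structure has N6-Cl1 measuring 1.81 Å at the reactant end of the path and C8-C5 measuring 1.54 Å. The new bond ends with C8-N6 measuring 1.43 Å at the product end of the path.

To compare the three bonds on one scale, the bond orders are of Wiberg's kind, in the IAO basis and the charges are IAO charges, at B3LYP-D3(BJ)/ma-def2-SVP (with p functions on hydrogen). How far has each one come? N6-Cl1 has covered 64% of the way to its product bond order at the transition state. At C8, C8-C5 has covered 33% of the way to its product bond order, and C8-N6 has covered 25% of the way to its product bond order. The bond order of N6-Cl1 at the transition state, 0.33, is smaller than that of C8-C5, 0.61, and along the path N6-Cl1 changes before C8-C5.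

Does the new bond to nitrogen keep pace with the departure of chlorine? Along the path C8-N6 lags behind N6-Cl1.

Where does this place the saddle point between the two ends? The three forming and breaking bonds have made 41% of their change in bond order on average at the transition state, and the saddle point is central.

Which atom takes up the electrons as the chlorine departs? The chlorine holds a charge of -0.14 e on Cl1 at the reactant end of the path, set against a charge of -0.71 e on Cl1 at the transition state. The nitrogen shows a charge of -0.53 e on N6 at the reactant end of the path, set against a charge of -0.34 e on N6 at the transition state.

How high is this passage? The level is ωB97M-V/def2-TZVP//B3LYP-D3(BJ)/ma-def2-SVP (with p functions on hydrogen) in a conductor-like polarizable continuum model of water, the energies are given in electronic energy and a barrier is counted from the reactant at its lowest located minimum, unless something else is named; the geometries were optimised in that medium too. The calculation gives a 20.8 kcal/mol barrier above the reactant at its lowest located minimum, in electronic energy at ωB97M-V/def2-TZVP//B3LYP-D3(BJ)/ma-def2-SVP (with p functions on hydrogen) in a conductor-like polarizable continuum model of water.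

How does the barrier respond to the medium? The barrier, counted from the reactant at its lowest located minimum, falls by 5.8 kcal/mol on the way from the gas phase into a conductor-like polarizable continuum model of water, at B3LYP-D3(BJ)/ma-def2-SVP (with p functions on hydrogen), both on the geometries optimised in a conductor-like polarizable continuum model of water, in electronic energy.

And where does the step end? Its balance is a -34.5 kcal/mol reaction energy between the separate, relaxed molecules of the two sides, in electronic energy at ωB97M-V/def2-TZVP//B3LYP-D3(BJ)/ma-def2-SVP (with p functions on hydrogen) in a conductor-like polarizable continuum model of water.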